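`CC(C)(C)[C:5](C)(C)[C:7](=O)[N-:6][Br:3]`

C5-N6 has to form, while C5-C7 and N6-Br3 have to break, in `CC(C)(C)[C:5](C)(C)[C:7](=O)[N-:6][Br:3]>>CC(C)(C)[C:5](C)(C)[N:6]=[C:7]=O.[Br-:3]`. The step drawn here, read from left to right, is a Hofmann rearrangement of an N-haloamide anion to an isocyanate and a halide ion. Trust nothing beyond the drawing yet. On the left, C5 carries two methyl groups and a tert-butyl group and is bonded to the carbonyl carbon C7. N6 stands on C7, bears the formal negative charge and holds Br3. On the right, N6 stands between C5 and C7, C7-N6 is drawn as a double bond, and Br3 stands alone as a halide ion with the negative charge. C7 keeps its oxygen on both sides. So C5 changes partner, from C7 to N6. The drawing names these bonds and stays silent on their timing; only a calculation can speak to that. A sceptic asks for numbers on each of them in turn.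

Throughout, the setting, unless another is named: electronic energy, B3LYP-D3(BJ)/ma-def2-SVP (with p functions on hydrogen), a conductor-like polarizable continuum model of water, with a barrier measured from the minimum at the reactant end of the path; the geometries were optimised in that medium too. Here bond orders are Wiberg bond orders in the IAO basis and charges are IAO charges.

Where do C5, N6 and Br3 stand near the start of the stretch in which the bonds change? The point at 1% of the stretch of the path in which the bonds change has an electronic energy at B3LYP-D3(BJ)/ma-def2-SVP (with p functions on hydrogen) in a conductor-like polarizable continuum model of water of 4.5 kcal/mol above the minimum at the reactant end of the path, with 2.43 Å for C5-N6 (bond order 0.03), 1.63 Å for C5-C7 (0.84), 2.13 Å for N6-Br3 (0.83).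

Where does the transition state lie? 34% of the stretch of the path in which the bonds change lies before the transition state. How far have C5-N6, C5-C7 and N6-Br3 come by that point? The three forming and breaking bonds have made 41% of their change in bond order at the transition state, on average: by that measure (under 40% early, over 60% late) it is central; where it lies on the way, in per cent of the stretch, is another measure. How high is the climb to it? The climb comes to a 12.7 kcal/mol barrier in electronic energy above the minimum at the reactant end of the path at B3LYP-D3(BJ)/ma-def2-SVP (with p functions on hydrogen) in a conductor-like polarizable continuum model of water. Beside it stands an 18.2 kcal/mol barrier in electronic energy above the minimum at the reactant end of the path at ωB97M-V/def2-TZVP//B3LYP-D3(BJ)/ma-def2-SVP (with p functions on hydrogen) in a conductor-like polarizable continuum model of water.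

At the transition state itself, does C5-N6 keep pace with the two bonds that break? At the transition state, C5-C7 is further along than C5-N6, and at the transition state, C5-N6 is less advanced than N6-Br3. Does C5-N6 change along the whole path in company with C5-C7 and N6-Br3, or one after the other? Along the path C5-N6 lags behind N6-Br3, and along the path C5-N6 lags behind C5-C7. Where on the stretch does each bond reach its midpoint? N6-Br3 is half changed at 30% of the stretch of the path in which the bonds change, C5-C7 is half changed at 37% of that stretch, and C5-N6 is half changed at 64% of that stretch. Along the path the bonds change in one stage.

What remains of C5-C7 and N6-Br3 close to the end of the stretch, and how much of a bond is C5-N6 by then? The point at 98% of the stretch of the path in which the bonds change has an electronic energy at B3LYP-D3(BJ)/ma-def2-SVP (with p functions on hydrogen) in a conductor-like polarizable continuum model of water of 32.4 kcal/mol below the minimum at the reactant end of the path, with 1.54 Å for C5-N6 (bond order 0.83), 2.22 Å for C5-C7 (0.05), 3.21 Å for N6-Br3 (0.01). The point at 98% of that stretch is not the path's end: its energy stands 18.2 kcal/mol above the minimum at the product end of the path. The calculation gives a reaction energy that comes to -50.6 kcal/mol in electronic energy between the minima at the two ends of the path at B3LYP-D3(BJ)/ma-def2-SVP (with p functions on hydrogen) in a conductor-like polarizable continuum model of water.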